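`COC[N:7]=[N+:3]=[N-:2].C/[CH:9]=[CH:5]/OC(F)(F)F`

The ring to keep in mind is the one at the saddle point: N7, N3, N2, C5 and C9, five reacting atoms. The step as drawn: `COC[N:7]=[N+:3]=[N-:2].C/[CH:9]=[CH:5]/OC(F)(F)F>>COC[N:7]1[N:3]=[N:2][C@H:5](OC(F)(F)F)[C@H:9]1C`.

As drawn, from left to right, this step is a 1,3-dipolar cycloaddition of an azide to an alkene.

Reading the partners off the structures: in `COC[N:7]=[N+:3]=[N-:2]`, N7 carries the methoxymethyl group, N2 is the terminal nitrogen and N3 stands between them. In `C/[CH:9]=[CH:5]/OC(F)(F)F`, C9 carries the methyl group and C5 carries the oxygen of the trifluoromethoxy group. The new bonds are N7-C9 and N2-C5. N7-N3 drops to a single bond and C9-C5 drops to a single bond. The product `COCN1N=N[C@H](OC(F)(F)F)[C@H]1C` has a five-membered ring with three nitrogens and two carbons, and the methyl and trifluoromethoxy groups stay on their carbons.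

The saddle point and the minima on both sides were optimised at B3LYP-D3(BJ)/def2-SVP. Every other level here is a single point on those geometries. So the open questions are these. How high is the barrier at each level? Which way does each level shift it from the number at the geometry's own level, and by how much?

Convention for these notes: unless something else is named, an energy here is an electronic energy at B3LYP-D3(BJ)/def2-SVP in the gas phase and a barrier is counted from the separated molecules.

Shifts come before barriers. The levels run by the name of the functional, and the change of basis set comes in the final one. In the calculation, going from B3LYP-D3(BJ)/def2-SVP to B3LYP/def2-SVP//B3LYP-D3(BJ)/def2-SVP, in electronic energy in the gas phase, raises the barrier, counted from the separated molecules, by 8.7 kcal/mol. Next in line, going from B3LYP-D3(BJ)/def2-SVP to PBE0-D3(BJ)/def2-SVP//B3LYP-D3(BJ)/def2-SVP, in electronic energy in the gas phase, moves the barrier, counted from the separated molecules, by 0.4 kcal/mol: the two values count as about the same. The final level has another functional and another basis set, and here going from B3LYP-D3(BJ)/def2-SVP to M06-2X/def2-TZVP//B3LYP-D3(BJ)/def2-SVP, in electronic energy in the gas phase, raises the barrier, counted from the separated molecules, by 10.5 kcal/mol.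

Now the barriers themselves, in the same order of levels. The starting number is a barrier of 16.4 kcal/mol in electronic energy above the separated molecules at B3LYP-D3(BJ)/def2-SVP in the gas phase. Then comes a barrier of 25.1 kcal/mol in electronic energy above the separated molecules at B3LYP/def2-SVP//B3LYP-D3(BJ)/def2-SVP in the gas phase. Next stands a barrier of 16.8 kcal/mol in electronic energy above the separated molecules at PBE0-D3(BJ)/def2-SVP//B3LYP-D3(BJ)/def2-SVP in the gas phase. The final entry is a barrier of 26.9 kcal/mol in electronic energy above the separated molecules at M06-2X/def2-TZVP//B3LYP-D3(BJ)/def2-SVP in the gas phase.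

Now the two ends of the step, the separated partners and the ring product, in that order of levels again. The computed starting value is a reaction energy of -30.8 kcal/mol in electronic energy between the separate, relaxed molecules of the two sides at B3LYP-D3(BJ)/def2-SVP in the gas phase. Then comes a reaction energy of -23.5 kcal/mol in electronic energy between the separate, relaxed molecules of the two sides at B3LYP/def2-SVP//B3LYP-D3(BJ)/def2-SVP in the gas phase. Next stands a reaction energy of -38.1 kcal/mol in electronic energy between the separate, relaxed molecules of the two sides at PBE0-D3(BJ)/def2-SVP//B3LYP-D3(BJ)/def2-SVP in the gas phase. The final entry is a reaction energy of -29.7 kcal/mol in electronic energy between the separate, relaxed molecules of the two sides at M06-2X/def2-TZVP//B3LYP-D3(BJ)/def2-SVP in the gas phase.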